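On the drawing, the two starting materials are `CC/[N:5]=[C:1](\C)[O:2][C:9](=O)C(F)F`, the difluoromethyl member, and `CC/[N:5]=[C:1](\C)[O:2][C:9](=O)COC(C)=O`, the acetoxymethyl member. In each, N5 carries an ethyl group and a double bond to C1, C1 carries a methyl group and O2, and O2 is bonded to the carbonyl carbon C9. The group on C9 is the one thing that differs: difluoromethyl on one, acetoxymethyl on the other.

With labels, the difluoromethyl member goes `CC/[N:5]=[C:1](\C)[O:2][C:9](=O)C(F)F>>CC[N:5]([C:1](C)=[O:2])[C:9](=O)C(F)F`. The acetoxymethyl member makes the same move. N5-C9 forms and O2-C9 breaks, and the carbonyl group on C9 ends up on nitrogen. C1-O2 rises to a double bond and C1-N5 drops to a single bond. The varied group sits directly on C9, an atom that gains one bond and loses another in the same step.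

Four plain questions come out of that drawing. How high is the barrier with each group? At the transition state, how far have N5-C9 and O2-C9 each come? What charge sits on C9 there? Where does each step end?

Barrier first. The setting, unless another is named: electronic energy, ωB97M-V/def2-TZVP//B3LYP-D3(BJ)/def2-SVP, the gas phase, with a barrier measured from the reactant at its lowest located minimum. For the swap on C9, from the acetoxymethyl member to the difluoromethyl member the barrier in electronic energy above the reactant at its lowest located minimum at ωB97M-V/def2-TZVP//B3LYP-D3(BJ)/def2-SVP in the gas phase goes down by 6.2 kcal/mol, from 18.3 kcal/mol to 12.1 kcal/mol.

Now to the transition states, where bond changes and charges need a definition. The bond orders are of Wiberg's kind, in the IAO basis and the charges are IAO charges, at B3LYP-D3(BJ)/def2-SVP. N5-C9 is the new bond at the very atom that carries the changed group. Does it stand apart from O2-C9 in the difluoromethyl member? In the calculation, N5-C9 and O2-C9 are about equally far along at the transition state of the difluoromethyl member. I put the same question to the acetoxymethyl member, this time from the O2-C9 side. The computed answer is that at the transition state of the acetoxymethyl member, O2-C9 and N5-C9 are about equally far along. As for the place on the path, the transition state is central in both members. Beyond those bonds, the two members are about the same in the mean share of their change in bond order that the two forming and breaking bonds have made, the charge on N5, the charge on O2 and the synchronicity, all at the transition state.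

The charge on C9 is the next thing to read, and the calculation has a charge of 0.47 e on C9 at the transition state of the difluoromethyl member beside a charge of 0.49 e on C9 at the transition state of the acetoxymethyl member.

Then the end of the step, the product with its two carbonyl groups on N5. The reaction energy in electronic energy between the reactant and the product, each at its lowest located minimum at ωB97M-V/def2-TZVP//B3LYP-D3(BJ)/def2-SVP in the gas phase for the difluoromethyl member, -19.9 kcal/mol, is lower than that for the acetoxymethyl member, -18.0 kcal/mol.

For a look at how the effect stands at the geometry's own level, the barrier in electronic energy above the reactant at its lowest located minimum at B3LYP-D3(BJ)/def2-SVP in the gas phase for the acetoxymethyl member, 15.9 kcal/mol, is higher than that for the difluoromethyl member, 11.4 kcal/mol.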